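`C[C:7](C)=[S+:6][O-:2].O=C/[CH:9]=[CH:5]/c1ccco1>>C[C:7]1(C)[S:6][O:2][C@H:5](c2ccco2)[C@H:9]1C=O`

`C[C:7](C)=[S+:6][O-:2].CC/[CH:5]=[CH:9]/C=O>>CC[C@@H:5]1[O:2][S:6][C:7](C)(C)[C@H:9]1C=O`

Each of the two reactions drawn here, read from left to right, is a 1,3-dipolar cycloaddition of a sulfine (a thiocarbonyl oxide) to an alkene.

The two structures differ in one group, the one on C5: the 2-furyl member carries a furan ring there, joined through the ring carbon next to the ring oxygen, and the ethyl member carries an ethyl group. The remaining atoms are common to both. The sulfine in each reaction is the same molecule: C7 bears two methyl groups and is double-bonded to S6, and S6 is bonded to O2, with a formal positive charge on S6 and a formal negative charge on O2. Its partner in each reaction is a trans alkene with the double bond C9-C5; C9 bears a formyl group and C5 bears the varied group. In both members, C7-C9 forms and O2-C5 forms, and no bond breaks outright as drawn. C7-S6 drops to a single bond, and C9-C5 drops to a single bond. The varied group stands directly on a reacting atom, C5, the carbon that receives O2. Each product is a saturated five-membered ring running through C7, S6, O2, C5 and C9, with no formal charges, and each substituent stays on its atom.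

No structure is optimised anew for either level: the geometries are those of B3LYP-D3(BJ)/def2-SVP; two barriers that lie 1.0 kcal/mol or less apart count as too close to call; the kind of energy and the medium stay the same throughout: electronic energy, in the gas phase; for either member a barrier is the height above the separated molecules. At B3LYP-D3(BJ)/def2-SVP the barrier is 8.8 kcal/mol for the 2-furyl member and 6.9 kcal/mol for the ethyl member; between the two lies a gap of 1.9 kcal/mol, the ethyl member being the lower. At B3LYP-D3(BJ)/def2-TZVP one finds a barrier of 19.0 kcal/mol for the 2-furyl member and of 17.0 kcal/mol for the ethyl member; the ethyl member's is the lower by 2.0 kcal/mol. Between B3LYP-D3(BJ)/def2-SVP and B3LYP-D3(BJ)/def2-TZVP the two barriers move by +10.2 kcal/mol (the 2-furyl member) and +10.1 kcal/mol (the ethyl member); the gap, the ethyl member's barrier less the 2-furyl member's, goes from -1.9 kcal/mol to -2.0 kcal/mol: a move of 0.1 kcal/mol. With 436 pairs of 356 reactions of this class counted, the sizes of the moves have these medians: 9.1 kcal/mol for a barrier, 0.9 kcal/mol for a gap; for eight of ten gaps the move is 1.5 kcal/mol or less; among the 297 pairs with a called gap at B3LYP-D3(BJ)/def2-SVP the order is the same at B3LYP-D3(BJ)/def2-TZVP for 243, the other way round for none and too close to call for 54; the count takes in this pair too. For a further pair of this class, carry the gap over from B3LYP-D3(BJ)/def2-SVP to B3LYP-D3(BJ)/def2-TZVP unchanged and allow 1.5 kcal/mol, which covers eight cases of ten; a single barrier is another matter: its median move, 9.1 kcal/mol, is at least twice the gap's, 0.9 kcal/mol; none of these numbers says how accurate either level is. This pair's gap moves by 0.1 kcal/mol, within the allowance of 1.5 kcal/mol; the ethyl member has the lower barrier at B3LYP-D3(BJ)/def2-SVP and at B3LYP-D3(BJ)/def2-TZVP alike: the order holds.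

How often such an estimate holds was counted on some computed cases of the class; for further cases it may hold less often.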